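`FC(F)(F)[C:6]#[N+:4][O-:3].C[C:2](c1ncco1)=[O:8]`

I start with what stays the same. Both reactions use one ketone, `C[C:2](=[O:8])c1ncco1`, with a methyl group and a five-membered ring on its carbonyl carbon C2. Its carbonyl oxygen is O8. Both partners carry the same chain of three atoms, C6, N4 and O3, with O3 at the end. I write out the trifluoromethyl case: `FC(F)(F)[C:6]#[N+:4][O-:3].C[C:2](c1ncco1)=[O:8]>>C[C@:2]1(c2ncco2)[O:3][N:4]=[C:6](C(F)(F)F)[O:8]1`. Now the vinyl case: `C=C[C:6]#[N+:4][O-:3].C[C:2](c1ncco1)=[O:8]>>C=C[C:6]1=[N:4][O:3][C@@:2](C)(c2ncco2)[O:8]1`.

I read the bonds off the drawings. C6-O8 forms. O3-C2 forms. O8-C2 drops to a single bond. N4-C6 drops from a triple to a double bond. A new ring closes, and I count five atoms in it: C2, O3, N4, C6 and O8. That settles the bookkeeping.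

Now the one change. It is the group on C6: trifluoromethyl in one member, vinyl in the other. C6 gains a bond in this step. The group therefore sits directly on a reacting atom. Everything else is identical.

I put my questions down. How high is each barrier? What happens at the two new bonds in each transition state? Does the group on C6 touch only its own bond, or O3-C2 as well? What charges sit on the reacting atoms?

Energies come first, and I fix the convention: barriers are counted from the separated molecules; unless something else is named they are given in electronic energy, in the gas phase, at ωB97M-V/def2-TZVP//B3LYP-D3(BJ)/def2-SVP. In the calculation, going from the vinyl member to the trifluoromethyl member raises the barrier in electronic energy above the separated molecules at ωB97M-V/def2-TZVP//B3LYP-D3(BJ)/def2-SVP in the gas phase by 3.4 kcal/mol, from 11.2 kcal/mol to 14.6 kcal/mol. There is a second pair of barriers to set beside these: the barrier in electronic energy above the separated molecules at B3LYP-D3(BJ)/def2-SVP in the gas phase for the vinyl member, 8.1 kcal/mol, is lower than that for the trifluoromethyl member, 10.9 kcal/mol.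

Next I look at the transition states, and I fix the other convention: by bond order is meant the Wiberg bond order in the IAO basis, by charge the IAO charge, at B3LYP-D3(BJ)/def2-SVP. On position along the path, the transition state is early in both members.

The group stands on C6. The bond to ask about now is C6-O8. Here C6-O8 at the transition state of the trifluoromethyl member, 1.86 Å, is shorter than that bond at the transition state of the vinyl member, 1.92 Å. I move on to the bond at the far end of the chain, O3-C2. Here O3-C2 at the transition state of the vinyl member, 2.20 Å, is shorter than that bond at the transition state of the trifluoromethyl member, 2.40 Å.

I set the two bonds side by side within each member. For the one, O3-C2 at the transition state of the trifluoromethyl member, 2.40 Å, is longer than C6-O8, 1.86 Å. For the other, O3-C2 at the transition state of the vinyl member, 2.20 Å, is longer than C6-O8, 1.92 Å.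

Where does each step end? As computed, the reaction energy in electronic energy between the separate, relaxed molecules of the two sides at ωB97M-V/def2-TZVP//B3LYP-D3(BJ)/def2-SVP in the gas phase for the vinyl member, -38.4 kcal/mol, is higher than that for the trifluoromethyl member, -39.5 kcal/mol.

Now the charges. C6 and O8 are the two atoms of the new bond, so I take them in turn. On the carbon, the charge on C6 at the transition state of the vinyl member, 0.18 e, is more positive than that at the transition state of the trifluoromethyl member, 0.09 e. On the oxygen, the charge on O8 at the transition state of the trifluoromethyl member, -0.37 e, is more positive than that at the transition state of the vinyl member, -0.42 e. For the other new bond, the two members are about the same in the charge on O3 and the charge on C2, all at the transition state.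

Does the charge on O8 go along with the barrier here?

In this pair the lower barrier in electronic energy above the separated molecules at ωB97M-V/def2-TZVP//B3LYP-D3(BJ)/def2-SVP in the gas phase goes with the more negative charge on O8 at the transition state.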